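Question: which bonds have to be made and broken, named by their atom labels, in `CC(C)/[CH:3]=[S+:7]/[O-:6].C[C:1]#[C:4]c1ccco1>>CC(C)[C@@H:3]1[S:7][O:6][C:4](c2ccco2)=[C:1]1C`?

As drawn, from left to right, this step is a 1,3-dipolar cycloaddition of a sulfine (a thiocarbonyl oxide) to an alkyne.

Two bonds have to be made, C3-C1 and O6-C4, and each joins an atom of one molecule to an atom of the other. No pair of bonded atoms is parted between left and right; what the step takes away is bond order in the drawn multiple bonds. C3-S7 drops to a single bond, and C1-C4, a triple bond on the left, drops to a double bond.

The sulfine `CC(C)/[CH:3]=[S+:7]/[O-:6]` brings three reacting atoms in a row: C3, S7 and O6. C3 carries one hydrogen and an isopropyl group beside its double bond to S7. S7 is drawn with a positive formal charge, and O6, the terminal oxygen, with a negative one. The alkyne `C[C:1]#[C:4]c1ccco1` brings two reacting atoms: C1 carries a methyl group, and C4 carries a furan ring, attached through the ring carbon next to the furan oxygen. The two ends of the triple bond carry different groups, and the drawn product pairs them in one way: the methyl end C1 bonds to C3, and the furan end C4 bonds to O6. The isopropyl group, the methyl group and the furan ring each stay on their atoms, and the furan ring keeps its drawn bonds.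

New in the product `C[C:1]1=[C:4](c2ccco2)[O:6][S:7][C@H:3]1C(C)C` is a ring of five atoms, running C3, S7, O6, C4, C1 and back to C3. The formal charges of S7 and O6 are gone. C3 now bears four different neighbours, namely hydrogen, the isopropyl group, S7 and C1, and the product is drawn with one configuration at this stereocentre.

Both barriers count from the separated molecules, at B3LYP-D3(BJ)/def2-SVP in the gas phase, with geometries and harmonic frequencies of that level; in this class two molecules meet at the saddle point.

Zero-point energy is what a molecule's vibrations keep at absolute zero; a barrier takes in its change from starting point to saddle point.

13.1 kcal/mol in electronic energy, 14.1 kcal/mol with zero-point energy: a correction of +1.0 kcal/mol.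

615 reactions counted for the class: a median correction of +1.0 kcal/mol, four in five between +0.7 kcal/mol and +1.3 kcal/mol.

What to try on a further reaction of the class: add 1.0 kcal/mol, allow a margin of 0.3 kcal/mol; at least four cases in five stayed inside that.

For this reaction the sum is 14.1 kcal/mol, the computed barrier 14.1 kcal/mol: a gap of 0.0 kcal/mol, inside the margin.

How often such an estimate holds was counted on some computed cases of the class; for further cases it may hold less often.

A basis as small as def2-SVP describes oxidised sulfur poorly. This step's electronic barrier is better taken from ωB97M-V/def2-TZVP, which on the same geometries gives 24.1 kcal/mol.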